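The forecaster had the drawn structures and the list of bonds that change, and it had none of the calculation's numbers: no length, no bond order, no energy. The step as drawn is `COC(=O)[C:2]1=[C:5](C2OCCO2)[CH2:6][N:1]=[N:7][CH2:4]1>>COC(=O)[C:2]([C:5](C1OCCO1)=[CH2:6])=[CH2:4].[N:1]#[N:7]`. As drawn, from left to right, this step is a retro-Diels-Alder loss of dinitrogen from a 3,6-dihydropyridazine to a diene.

The reactant is a six-membered ring. Going round it one meets C2, C5, C6, N1, N7 and C4. C2 carries the ester group, C5 carries the cyclic acetal, and a double bond joins the two. A second double bond joins N1 and N7. C6 and C4 are methylene carbons, each tied to one nitrogen. The two bonds that break are C6-N1 and C4-N7. In the drawn products C6-C5 and C2-C4 are double bonds, C5-C2 is a single bond, and N7-N1 is the triple bond of dinitrogen.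

The forecaster reasoned that both carbon-nitrogen bonds would loosen in one concerted event. The forecaster inferred a strongly downhill step from the stability of dinitrogen and the conjugation of the diene. A step of that kind should have a transition state resembling the reactant, and the forecaster therefore judged it early. The forecaster also judged the two breaking bonds to be unequal. It reasoned, mistakenly, that the ester group on C2 would delocalize the allylic character developing over C4, C2 and C5 as C4-N7 lengthened; C2 is the middle carbon of that allyl unit, and an allylic charge or radical does not spread into a group there. The acetal on C5 was expected to do little. The two lengths at the saddle point were expected to lie close to each other, with C4-N7 a little longer than C6-N1. On the energy, the forecaster argued that the loss of dinitrogen should ease the step. It also reasoned that two bonds would still have to weaken in concert, and it judged the barrier from those two considerations.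

How far do the two bonds stretch? The optimised reactant has C6-N1 at 1.52 Å at the reactant end of the path and C4-N7 at 1.50 Å. The calculation then puts C6-N1 at 1.92 Å at the transition state. The forecast of 2.05 Å for C6-N1 is 0.13 Å longer than the calculated value and counts as a hit. For the other bond, the optimised geometry has C4-N7 at 1.75 Å. The forecast of 2.15 Å for C4-N7 is 0.40 Å longer than the calculated value. C4-N7 at the transition state, 1.75 Å, is shorter than C6-N1, 1.92 Å. The forecast that C4-N7 would be the longer of the two does not hold.

Lengths alone leave open how much of the bonding has changed at that point. Bond orders are Wiberg bond orders in the IAO basis and charges are IAO charges, at B3LYP-D3(BJ)/def2-SVP. The two breaking bonds stand at a bond order of 0.53 for C6-N1 at the transition state and a bond order of 0.64 for C4-N7. Around the ring the same structure carries a bond order of 1.32 for C6-C5, a bond order of 1.23 for C2-C4 and a bond order of 1.46 for C5-C2. The departing nitrogen pair has a bond order of 2.36 for N7-N1. C6-N1 has made 43% of its change in bond order, and C4-N7 has made 33% of its change in bond order. The two breaking bonds have made 38% of their change in bond order on average. The pair of breaking bonds shows a synchronicity of 0.86 at the transition state. The blind forecast that the transition state would be early holds: the saddle point is early.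

That leaves the energy of the step and the height of the climb. The level is ωB97M-V/def2-TZVP//B3LYP-D3(BJ)/def2-SVP in the gas phase and the energies are given in electronic energy, unless something else is named; a barrier is counted from the minimum at the reactant end of the path. The step comes with a reaction energy of -36.7 kcal/mol in electronic energy between the minima at the two ends of the path at ωB97M-V/def2-TZVP//B3LYP-D3(BJ)/def2-SVP in the gas phase. The path has a single stage. Along that path the calculation gives an 11.4 kcal/mol barrier in electronic energy above the minimum at the reactant end of the path at ωB97M-V/def2-TZVP//B3LYP-D3(BJ)/def2-SVP in the gas phase. The blind forecast of 28.0 kcal/mol for the barrier in electronic energy above the minimum at the reactant end of the path at ωB97M-V/def2-TZVP//B3LYP-D3(BJ)/def2-SVP in the gas phase lies 16.6 kcal/mol over the calculated value.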